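Start with the reaction as drawn, and read it with me: `[CH2:6]=[CH:3][CH:9]=[CH2:1].Fc1c(F)c(F)c(C[CH:2]=[O:8])c(F)c1F>>Fc1c(F)c(F)c(C[C@@H:2]2[CH2:6][CH:3]=[CH:9][CH2:1][O:8]2)c(F)c1F`. What sits on the reacting atoms? The diene ends in two methylene groups, C1 and C6, each carrying two hydrogens. In the aldehyde, C2 carries one hydrogen and a methylene group that links it to a benzene ring with five fluorine atoms, and O8 is the carbonyl oxygen. Two bonds form, C6-C2 and C1-O8, and the product holds a ring of six atoms. C3-C9 rises to a double bond, and C1-C9, C3-C6 and C2-O8 drop to single bonds.

Now make one change: replace one hydrogen on C1 with bromine, and you have the diene `[CH2:6]=[CH:3]/[CH:9]=[CH:1]/Br`. The aldehyde is untouched. The bromine stands directly on an atom that gains a bond, and the new bond there is C1-O8. C6 keeps its two hydrogens.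

What do you want to ask? How high is each barrier? How far has each new bond come at the transition state? Where does each reaction end?

For the energies, the level is ωB97M-V/def2-TZVP//B3LYP-D3(BJ)/def2-SVP in the gas phase, the energies are given in electronic energy and a barrier is counted from the separated molecules, unless something else is named. Take the barrier, then. From the hydrogen member to the bromo member the barrier in electronic energy above the separated molecules at ωB97M-V/def2-TZVP//B3LYP-D3(BJ)/def2-SVP in the gas phase goes down by 1.2 kcal/mol, from 24.1 kcal/mol to 22.9 kcal/mol.

Now look inside each transition state. In each member the reacting atoms form a ring of six atoms, and each is endo. To follow the bonds, note that bond orders are Wiberg bond orders in the IAO basis, at B3LYP-D3(BJ)/def2-SVP. Which bond do you ask about next? The one at the carbon carrying the bromine. The share of its change in bond order that C1-O8 has made at the transition state of the bromo member, 27%, is smaller than that at the transition state of the hydrogen member, 35%. And what about C6-C2, at the other end of the diene? The two members are about the same in the mean share of their change in bond order that the two forming bonds have made and the share of its change in bond order that C6-C2 has made, all at the transition state. Inside the bromo member, which new bond has come further? At the transition state of the bromo member, C6-C2 is further along than C1-O8. How evenly do the two new bonds change? The synchronicity at the transition state of the bromo member, 0.68, is smaller than that at the transition state of the hydrogen member, 0.85.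

Where does the step end? The reaction energy in electronic energy between the separate, relaxed molecules of the two sides at ωB97M-V/def2-TZVP//B3LYP-D3(BJ)/def2-SVP in the gas phase for the bromo member, -31.8 kcal/mol, is lower than that for the hydrogen member, -29.1 kcal/mol. One further pair of barriers remains for you to compare: the barrier in electronic energy above the separated molecules at B3LYP-D3(BJ)/def2-SVP in the gas phase for the hydrogen member, 17.3 kcal/mol, is higher than that for the bromo member, 16.2 kcal/mol.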